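`[CH4:8].[H]/[N:5]=[CH:1]/[C:4](O)=[C:2]=C`

In the second molecule a hydroxyl group sits on C4, and C4 stands next to two reacting carbons, C1 of the imine and C2 of the allene; the first molecule, methane, has hydrogens alone on its carbon C8: `[CH4:8].[H]/[N:5]=[CH:1]/[C:4](O)=[C:2]=C>>C=[C:2](/[C:4](O)=[CH:1]\[NH2:5])[CH3:8]`. This step is classed by the bonds that change in it: a carbon-carbon bond forms, a hydrogen-nitrogen bond forms, a carbon-hydrogen bond breaks, a carbon-carbon single bond becomes a double bond, a carbon-carbon double bond becomes a single bond and a carbon-nitrogen double bond becomes a single bond; the other members are steps that start from two molecules, taken from a public data set and computed anew, that share this pattern. For the class it counts which bonds change and which of them share an atom, nothing else in the molecules; no member has more than 9 non-hydrogen atoms.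

The partner `[CH4:8]` offers C8 with four hydrogens, one of them H8. The other molecule, `[H]/[N:5]=[CH:1]/[C:4](O)=[C:2]=C`, is an open chain. It starts at N5, which bears one hydrogen and is double-bonded to C1. C1 also bears one hydrogen and is joined by a single bond to C4. C4 carries the hydroxyl group and is double-bonded to C2. C2 bears no hydrogen and is double-bonded in turn to a terminal methylene carbon. In the step, methane is split across the two ends of the stretch from N5 to C2. C8-H8 breaks, N5-H8 forms and C8-C2 forms. Within the chain, N5-C1 drops to a single bond, C4-C1 rises to a double bond and C4-C2 drops to a single bond. At the saddle point the reacting atoms C8, H8, N5, C1, C4 and C2 form a ring of six atoms. The product `C=[C:2]([CH3:8])/[C:4](O)=[CH:1]\[NH2:5]` carries a methyl group, built on C8, at C2, and an amino group, N5 with two hydrogens, at C1.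

One level throughout, B3LYP-D3(BJ)/def2-SVP, geometries and harmonic frequencies included; 298.15 K, ideal gases at 1 atm each; in this class two molecules meet at the saddle point; each barrier is taken from the separated molecules. To the electronic barrier are added the changes in zero-point energy and thermal enthalpy and the entropy term, which is minus the temperature times the change in entropy. This step's barrier: 53.8 kcal/mol in electronic energy, 60.7 kcal/mol in free energy; the correction is +6.9 kcal/mol. At the saddle point the two partners travel and tumble as one body; the free motion that is lost shows in the entropy term, +9.5 kcal/mol by itself. 48 steps of the class are counted: their median correction is +10.1 kcal/mol, and four of five run from +8.0 kcal/mol to +11.2 kcal/mol; this step's correction lies under that range. With only the electronic barrier of a further step in hand: add 10.1 kcal/mol, keep 2.1 kcal/mol as margin; at least four of five counted steps lay inside. The rule's answer for this step is 63.9 kcal/mol, the calculated barrier 60.7 kcal/mol; they part by 3.2 kcal/mol: outside the margin.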